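I begin at `CC(C)(O)[C:5](=[O:3])[NH:4][c:1]1cc(Oc2ccc(Nc3nccc4[nH]cc(-c5ccc(F)cc5)c(=O)c34)cc2F)ccn1`, molecule A. At one end a carbon holds two methyl groups and a hydroxyl. That carbon leads me to C5, which carries O3 and bonds to N4. C5-N4 is my axis. N4 holds H4 and C1, and C1 belongs to a pyridine ring. The far side of that ring runs through an ether oxygen to a fluorinated benzene ring, then through an amine nitrogen to a fused pair of rings bearing a fluorophenyl group.

Next I read `Fc1cc[c:11]([C:10]([NH:8][c:6]2ncc(-c3ccccc3)o2)=[O:9])cc1`, molecule B. I start at the fluorine and cross a benzene ring to C11. C11 bonds to C10, which carries O9. C10-N8 is my axis here. N8 holds H8 and C6, and C6 belongs to an oxazole ring with a phenyl group on it.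

Last comes `COc1ccc(-c2n[nH:15][c:12]([NH:14][C:13](/C=C/c3ccco3)=[O:16])n2)cc1`, molecule C. I start at the methoxy group, cross a benzene ring and enter a triazole ring. C12 of that ring bonds to N14. H15 sits on the ring nitrogen beside C12. N14 holds H14 and C13. C13-N14 is my axis. C13 carries O16 and a vinyl chain ending in a furan ring.

Each shows a rotation around the carbon-nitrogen bond of an N-aryl amide. How do the three barriers rank? I need one source for all of them. A neural network potential named OrbMol v2 yielded both energies and geometries. I take the geometries first, in drawing order.

The side of O3 of molecule A is held by C1 in the form it leaves and by H4 in the form it reaches. N4-C1 of molecule A turns as well on the way. C5-N4 of molecule A is 1.36 Å in the form it leaves, 1.45 Å in the transition state and 1.37 Å in the form it reaches.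

The side of O9 of molecule B is held by C6 in the form it leaves and by H8 in the form it reaches. N8-C6 of molecule B turns as well on the way. A turn about C10-C11 of molecule B comes with the motion. C10-N8 of molecule B reads 1.46 Å in the transition state, against 1.39 Å in the form it leaves and 1.39 Å in the form it reaches.

The side of O16 of molecule C is held by C12 in the form it leaves and by H14 in the form it reaches. The group joined through C12-N14 of molecule C turns as well. In the form it leaves C13-N14 of molecule C is 1.37 Å, at the transition state 1.46 Å, in the form it reaches 1.39 Å. At the saddle point the contact H15···O16 of molecule C comes to 4.5 Å; it is 2.1 Å in the form it leaves and 4.8 Å in the form it reaches.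

Each molecule has one computed transition state here, and more may exist. I keep that beside my notes. OrbMol v2 aims to copy ωB97M-V in def2-TZVPD. Energies come next. Barriers count from the starting form, in gas-phase electronic energy.

I write down a 16.4 kcal/mol barrier for molecule A. Each barrier comes from one starting conformer only. Counted from the start, the final form of molecule A is 8.9 kcal/mol higher. Then I note a saddle point 10.0 kcal/mol above the start for molecule B. The end minus the start of molecule B comes to 0.4 kcal/mol, and the two count as level. My list ends with a saddle point 21.6 kcal/mol above the start for molecule C. Counted from the start, the final form of molecule C is 8.5 kcal/mol higher.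

Ranked by rising barrier: molecule B, molecule A, molecule C. I look back at the three drawings once again. These molecules differ in more than the groups beside the axis.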